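`COC[C:4]1([C:5](=O)[N:7]=[N+:2]=[N-:6])CC1>>COC[C:4]1([N:7]=[C:5]=O)CC1.[N:2]#[N:6]`

`O=[C:5]([N:7]=[N+:2]=[N-:6])[C:4]1(c2cccnc2)CC1>>[N:6]#[N:2].O=[C:5]=[N:7][C:4]1(c2cccnc2)CC1`

Taken from left to right as drawn, each of the two reactions is a Curtius rearrangement.

The single change between the two structures is the group on C4: the methoxymethyl member carries a methoxymethyl group there, the 3-pyridyl member a 3-pyridyl group. The left-hand side of each reaction is one molecule, an acyl azide: C4, an atom of a three-membered carbon ring, is bonded to the carbonyl carbon C5, and C5 to the azide chain N7, N2, N6. The right-hand side is two molecules: an isocyanate, in which N7 stands between C4 and C5, and dinitrogen, built from N2 and N6. In both members the new bond is C4-N7, and the bonds that are lost are C4-C5 and N7-N2. C5-N7, single on the left-hand side, rises to a double bond. N2-N6, double on the left-hand side, is a triple bond on the right-hand side, and the formal charges of N2 and N6 are gone. The changed group sits directly on C4 on both sides, and C4 is an atom whose bonds change. The group is attached through its methylene carbon in the methoxymethyl member and through a ring carbon in the 3-pyridyl member. The dinitrogen molecule holds no part of it.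

A reaction energy is, for both members, the difference between the separate, relaxed molecules of the two sides, left-hand side subtracted from right-hand side; the same structures, those optimised at B3LYP-D3(BJ)/def2-SVP, are used at both levels; neither the kind of energy nor the medium changes: each number is an electronic reaction energy in the gas phase; two reaction energies within 1.0 kcal/mol of each other are too close to call; otherwise the more negative one is named as the lower. The methoxymethyl member's reaction energy at M06-2X/def2-TZVP amounts to -50.2 kcal/mol, the 3-pyridyl member's to -49.0 kcal/mol: the methoxymethyl member is lower in reaction energy by 1.2 kcal/mol. Taken at ωB97M-V/def2-TZVP, the reaction energy is -51.2 kcal/mol in the methoxymethyl member's case and -49.8 kcal/mol in the 3-pyridyl member's: a difference of 1.4 kcal/mol, and the methoxymethyl member lies lower. The difference, the 3-pyridyl member's reaction energy less the methoxymethyl member's, is what a formal exchange would cost or give: the 3-pyridyl member's reaction forwards together with the methoxymethyl member's backwards. The shifts from M06-2X/def2-TZVP to ωB97M-V/def2-TZVP are -1.0 kcal/mol (the methoxymethyl member) and -0.8 kcal/mol (the 3-pyridyl member); the difference was +1.2 kcal/mol and becomes +1.4 kcal/mol: a change of 0.2 kcal/mol. For 297 counted pairs from 203 reactions of the class, one reaction energy shifts by 0.2 kcal/mol and a pair's difference by 0.1 kcal/mol (median sizes); in eight pairs out of ten the difference changes by 0.3 kcal/mol at most; a lower member is named at M06-2X/def2-TZVP in 143 pairs; at ωB97M-V/def2-TZVP that member stays lower in 138, gives way in none, and the call is too close in 5; the pairs counted for the class include this pair. Looking ahead to the next pair of this class, the difference at M06-2X/def2-TZVP is kept as the estimate at ωB97M-V/def2-TZVP, with 0.3 kcal/mol either way covering eight cases out of ten; the ranking is kept in 138 of 143 ranked pairs; single reaction energies are shifted at least twice as much, 0.2 kcal/mol against 0.1 kcal/mol in the median; the 0.3 kcal/mol reflects how the differences scatter, not how accurate either level is. Carried over unchanged, this pair's difference would be off by 0.2 kcal/mol, within the 0.3 kcal/mol allowed; the ranking is the same both times: the methoxymethyl member lies lower at M06-2X/def2-TZVP and at ωB97M-V/def2-TZVP.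

How often such an estimate holds was counted on some computed cases of the class; for further cases it may hold less often.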